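At the reactant end of the path, every bond still stands as drawn on the left of this reaction: `FC(F)(F)/[C:8](=[CH:4]/[C:9](c1ccccn1)=[O:5])[O:3][SiH3:6]>>FC(F)(F)[C:8](/[CH:4]=[C:9](/c1ccccn1)[O:5][SiH3:6])=[O:3]`.

As drawn, from left to right, this step is a 1,5-shift of a silyl group between the two oxygens of a silyl enol ether of a 1,3-dicarbonyl compound.

What is the reactant? Its reacting atoms form an open chain of five, running O3, C8, C4, C9, O5. O3 carries the silyl group through Si6 and is joined to C8 by a single bond. C8 is joined to C4 by a double bond, and C4 to C9 by a single bond. C9 is joined to O5 by a double bond, so O5 is a carbonyl oxygen and bears no silicon. The silyl enol ether thus occupies the O3 end of the chain, and the carbonyl group occupies the O5 end.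

What else do the reacting atoms bear? C8 carries a trifluoromethyl group, and C9 carries a pyridine ring, attached through the ring carbon next to the ring nitrogen. C4 bears one hydrogen, and Si6 bears three. These groups are the same on both sides of the arrow, and each stays on its own atom.

Which bonds form and which break? Si6 is the one atom that changes its partner. O5-Si6 forms and O3-Si6 breaks, so one bond forms and one breaks, both at the same silicon.

What happens to the bonds of the chain? Four of them change in order as the drawn structures show. C9-C4 rises to a double bond. C8-O3 rises to a double bond. O5-C9 drops to a single bond. C4-C8 drops to a single bond.

What is the product? It has the same chain of five atoms, with its pattern of single and double bonds exchanged. O3 is now the carbonyl oxygen, on the carbon that bears the trifluoromethyl group. O5 is now the silyl ether oxygen, on the carbon that bears the pyridine ring. The carbonyl group at the pyridine ring of the reactant has thus become a carbonyl group at the trifluoromethyl group of the product.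

Energies are electronic, at B3LYP-D3(BJ)/def2-SVP in the gas phase, counted from the minimum at the reactant end of the path; how far a bond has come means the share made of its change in Wiberg bond order between the path's two ends. 6.6 kcal/mol up to the saddle point, +1.0 kcal/mol from end to end of the path. The saddle point has O5-Si6 at 1.91 Å (bond order 0.46) and O3-Si6 at 1.91 Å (bond order 0.47). The 31 steps of its class, computed alike, have a median of 50% for how far the two forming and breaking bonds have come at the saddle point, and eight of ten lie between 49% and 50%; here it is 50% on the mean: this step lies at the upper edge of that span, within a point of its end. Cut in two at their median reaction energy, +0.7 kcal/mol, these steps stand so: the less uphill half has its saddle points at a median of 49%, the other half at 50%: within a point of each other: in this class the two halves do not part; this step is of the more uphill half. Three classes computed alike, in the order of their median reaction energies, each with that median and with the median of how far the bonds have come at its saddle points: a 1,3-dipolar cycloaddition of a nitrile oxide to an alkene, 1,479 steps: -34.6 kcal/mol, 26%; a four-electron ring opening of a 2H-oxete, 224 steps: -27.5 kcal/mol, 48%; this step's class, 31 steps: +0.7 kcal/mol, 50%. A next step of this step's class has one point to allow for around the class's median: eight of ten or more of its steps keep within that. At the more reliable ωB97M-V/def2-TZVP the median reaction energy for the 1,3-dipolar cycloaddition of a nitrile oxide to an alkene would be about -45 kcal/mol in place of -34.6 kcal/mol.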